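A: Begin at the reactant end of the path, where every bond stands as drawn: `CC(=O)N[C@@]1(C)C[C@@H:8]2[CH:1]=[CH:3][C@H:4]1[C:7](=O)[O:2]2>>O=[C:7]=[O:2].CC(=O)N[C@@]1(C)C[CH:8]=[CH:1][CH:3]=[CH:4]1`.

B: Read me the left side.

A: The core is a carbocycle with six ring atoms. One ring carbon is quaternary and carries a methyl group and an acetylated nitrogen. A methylene group joins that carbon to C8, and the quaternary carbon is bonded directly to C4. Between C8 and C4 runs the ring's double bond, C1-C3. A lactone bridge spans the ring: C4 is bonded to the carbonyl carbon C7, C7 to the ring oxygen O2, and O2 to C8.

B: Now the right side.

A: It holds carbon dioxide and a cyclohexadiene ring of six carbons. The double bonds of that ring are C1-C8 and C4-C3. The acetylated nitrogen and the methyl group stay on their carbon.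

B: Name the bonds that change.

A: Two bonds break, C4-C7 and C8-O2. C3-C1 drops to a single bond. C4-C3 rises to a double bond, C1-C8 rises to a double bond, and O2-C7 rises to a double bond.

B: As drawn, from left to right, this step is a retro-Diels-Alder loss of carbon dioxide from the bicyclic adduct of a 2-pyrone and an alkene.

A: Two conventions for what comes. Bond orders are Wiberg bond orders in the IAO basis. Energies are given in electronic energy at B3LYP-D3(BJ)/def2-SVP in the gas phase, unless something else is named, and a barrier is counted from the minimum at the reactant end of the path.

B: Look at C8-O2 and C4-C7 on the climb.

A: At 27% of the stretch of the path in which the bonds change the electronic energy at B3LYP-D3(BJ)/def2-SVP in the gas phase is 22.4 kcal/mol above the minimum at the reactant end of the path, with C4-C7 at 1.58 Å (bond order 0.86), C8-O2 at 1.96 Å (0.56).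

B: How high is the top of the climb?

A: The calculation finds a 29.5 kcal/mol barrier in electronic energy above the minimum at the reactant end of the path at B3LYP-D3(BJ)/def2-SVP in the gas phase. Beside it stands a 36.6 kcal/mol barrier in electronic energy above the minimum at the reactant end of the path at ωB97M-V/def2-TZVP//B3LYP-D3(BJ)/def2-SVP in the gas phase.

B: Where does the transition state lie?

A: The transition state comes at 51% of the stretch of the path in which the bonds change. Judged by how far the bond changes have come at the transition state, 53% on average (under 40% early, over 60% late), the transition state is central; the per cent of the stretch says where it lies on the way, which is another measure.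

B: Do C8-O2 and C4-C7 change together or one after the other?

A: Along the path C4-C7 lags behind C8-O2. The path runs in one stage.

B: At what point is each of the two bonds half changed?

A: C8-O2 is half changed at 36% of the stretch of the path in which the bonds change, and C4-C7 is half changed at 61% of that stretch.

B: Look again at C4-C7 and C8-O2, now toward the close of the stretch.

A: At 98% of the stretch of the path in which the bonds change the electronic energy at B3LYP-D3(BJ)/def2-SVP in the gas phase is 10.1 kcal/mol above the minimum at the reactant end of the path, with C4-C7 at 2.36 Å (bond order 0.09), C8-O2 at 2.58 Å (0.02). At 98% of that stretch the path is not yet at its end: the energy there lies 17.6 kcal/mol above the minimum at the product end of the path. The step has a -7.5 kcal/mol reaction energy in electronic energy between the minima at the two ends of the path at B3LYP-D3(BJ)/def2-SVP in the gas phase.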